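How high is the barrier for this ring closure, and how long are the two changing bonds at the transition state?

Begin with what the forecaster had in view, and what it lacked. In view was the drawn reaction, `N(C(=O)[C@@H](O)[C@H]1[C@@H](CC(=O)O1)[N:4](CC)CCC[CH2:2][Br:6])[C@H](CC(C)C)[C@@H]1OC(c2c(C1)cccc2O)=O>>C1C[CH2:2][N+:4](CC)([C@@H]2CC(O[C@H]2[C@H](O)C(=O)N[C@H](CC(C)C)[C@H]2Cc3cccc(c3C(O2)=O)O)=O)C1.[Br-:6]`. Also in view were N4-C2 as the bond that forms and C2-Br6 as the bond that breaks, and what stayed hidden was every number of the calculation. The drawing shows a ring closure in which an amine displaces bromide from its own chain. The product holds a five-membered ring around a positively charged nitrogen, beside a bromide ion.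

Now follow the forecaster's reasoning. The forecaster reasoned that charge would separate as a neutral molecule gave a cation and an anion. The forecaster thought that only the attraction within the ion pair and nearby groups would pay for that separation. The forecaster expected ring closure to help, with no two separate partners to bring together. It expected the ethyl group and the lactone ring carbon on N4 to raise the barrier. It expected the hydroxyl group and the amide hydrogen to reach the leaving bromide and to lower the barrier. It balanced these and guessed one figure for the barrier. It expected C2-Br6 to stretch beyond its normal length because bromide would need to depart far enough to hold substantial negative charge. It expected N4-C2 to stay somewhat long because the tether and the groups on N4 would resist close approach.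

Now to the calculation. The geometries and energies are those of OrbMol v2, which is a neural network potential. Barriers start from the starting minimum, as gas-phase free energy (low modes after Grimme, 298 K, 1 atm), unless said otherwise. For this ring closure the computation yields a barrier that comes to 28.2 kcal/mol. The blind guess of 24.0 kcal/mol for the barrier was 4.2 kcal/mol too low. Next comes a reaction energy that comes to 8.3 kcal/mol from start to end of the path, with the products still together as an ion pair. The barrier belongs to a single starting conformer.

Let us look at the two bonds themselves. GFN2-xTB gave the Wiberg bond orders. The saddle point has N4-C2 with a bond order of 0.36 at the saddle point, beside C2-Br6 with a bond order of 0.52.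

Take N4-C2, the new bond. The product has an N4-C2 length of 1.54 Å at the product end. The computed saddle point shows N4-C2 measuring 2.00 Å at the saddle. The forecast of 2.05 Å for N4-C2 turned out 0.05 Å too long.

Then comes C2-Br6, the bond that breaks. The reactant has C2-Br6 measuring 1.95 Å at the reactant end of the path. In the computed saddle point we find C2-Br6 at 2.54 Å in the transition state. The forecast of 2.60 Å for C2-Br6 was 0.06 Å too long. The potential imitates ωB97M-V in def2-TZVPD. The uphill reaction energy belongs to the gas phase. A polar solvent stabilises the ammonium and bromide ions, and there such a ring closure runs downhill.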